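The forecaster thought first of a fold: a six-membered ring that would collapse into two three-membered rings in a single motion. Let us put the structures on the board and walk through what it saw. The reactant is `C[C:9]1=[N:7]N[C:3](=O)[N:4](N)C1`, and the product is `C[C:9]1([N:7]2N[C:3]2=O)C[N:4]1N`. In the reactant, the carbonyl carbon C3 is bonded to N4, which carries the amino group, and C9 carries the methyl group and a double bond to N7. In the product, N4-C3 breaks. C3-N7 forms, so a three-membered ring holding the carbonyl carbon closes. N4-C9 forms, so a second three-membered ring closes, and C9 now has four substituents other than hydrogen. C9-N7 drops to a single bond. The four reacting atoms C3, N4, C9 and N7 make up a ring of four at the transition state, and no outside reagent takes part.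

Now the reasoning toward the guesses. The forecaster reasoned that the reactant enjoys amide conjugation between N4 and the carbonyl group, and that it also has a comfortable six-membered ring with a carbon-nitrogen double bond. It reasoned that the product gives all of that up, and that two small rings would be costly to build. The forecaster concluded that the step should be strongly endothermic. From that it inferred a late transition state, one that would already look like the bicyclic product. Both new bonds should then be substantially developed, and the old amide bond should be largely gone. The forecaster thought that the methyl group and the amino group would help a little, and it judged that neither would offset the cost. The barrier was expected to be very high for a single intramolecular step. As for the two new bonds, the forecaster expected the contact between C3 and N7 to be the tighter one, and it expected the contact between N4 and C9 to be somewhat longer.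

So much for what we can reason from the drawing; now we ask what the geometry of the saddle point looks like. The calculation gives 1.53 Å for N4-C9 and 1.73 Å for C3-N7 and 1.68 Å for N4-C3 at the transition state. Comparing the two new contacts, C3-N7 at the transition state, 1.73 Å, is longer than N4-C9, 1.53 Å. The forecast that C3-N7 would be the tighter contact does not hold. For reference at the far end, the calculation gives N4-C9 measuring 1.46 Å at the product end of the path and C3-N7 measuring 1.38 Å.

Lengths are one way of asking how far each bond has come; bond orders are another. A word on terms: by bond order is meant the Wiberg bond order in the IAO basis, by charge the IAO charge, at B3LYP-D3(BJ)/def2-SVP. On the aziridine side, N4-C9 has covered 81% of the way to its product bond order at the transition state. On the carbonyl side, C3-N7 has covered 48% of the way to its product bond order, and N4-C3 has covered 47% of the way to its product bond order. Over all of them, the three forming and breaking bonds have made 59% of their change in bond order on average. The former double bond shows a C9-N7 bond order of 1.06. On the shape of the path, the path runs in one stage.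

We can also look at where the charge sits among the four atoms. For the imine nitrogen the calculation gives -0.19 e on N7 at the reactant end of the path and -0.41 e on N7 at the transition state. For its carbon partner the calculation gives 0.13 e on C9 at the reactant end of the path and 0.25 e on C9 at the transition state.

Now we need the energies, and we fix the convention once: unless something else is named, an energy here is an electronic energy at ωB97M-V/def2-TZVP on geometries from B3LYP-D3(BJ)/def2-SVP in the gas phase, and a barrier is counted from the minimum at the reactant end of the path. For the whole step the calculation gives a reaction energy of 71.2 kcal/mol in electronic energy between the minima at the two ends of the path at ωB97M-V/def2-TZVP//B3LYP-D3(BJ)/def2-SVP in the gas phase. For the climb to the saddle point it gives a 95.3 kcal/mol barrier in electronic energy above the minimum at the reactant end of the path at ωB97M-V/def2-TZVP//B3LYP-D3(BJ)/def2-SVP in the gas phase.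

That leaves us to go down the board item by item. On the height of the barrier: the blind forecast of 78.0 kcal/mol for the barrier in electronic energy above the minimum at the reactant end of the path at ωB97M-V/def2-TZVP//B3LYP-D3(BJ)/def2-SVP in the gas phase came out 17.3 kcal/mol too low. On the position of the transition state: the blind forecast that the transition state would be late does not hold: this is a central transition state. On the bond from N4 to C9: the blind forecast of 1.85 Å for N4-C9 at the transition state came out 0.32 Å too long. On the bond from C3 to N7: the forecast of 1.65 Å for C3-N7 came out 0.08 Å too short, which counts as a hit.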